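`C[Si](C)(C)[C:7]1=[C:6](Cl)[CH2:5][N:2]=[N:3][CH2:1]1>>C[Si](C)(C)[C:7]([C:6](Cl)=[CH2:5])=[CH2:1].[N:2]#[N:3]`

`O=[N+]([O-])[C:7]1=[C:6](Cl)[CH2:5][N:2]=[N:3][CH2:1]1>>O=[N+]([O-])[C:7]([C:6](Cl)=[CH2:5])=[CH2:1].[N:2]#[N:3]`

Read from left to right, both reactions drawn here are of one class: each is a retro-Diels-Alder loss of dinitrogen from a 3,6-dihydropyridazine to a diene.

The trimethylsilyl member carries a trimethylsilyl group on C7 where the nitro member carries a nitro group; the rest of the two drawings is identical. Each reactant is a six-membered ring of four carbons and two neighbouring nitrogens. Walking round the ring, same for both members: C1 is a methylene carbon joined to N3, N3 is doubly bonded to N2, N2 is joined to C5, the second methylene carbon, and C5 is joined to C6, which bears the chlorine. C6 is doubly bonded to C7, and C7 closes the ring back to C1. In both members, C5-N2 and C1-N3 break. The N3-N2 double bond becomes the triple bond of dinitrogen. C5-C6 rises to a double bond, C7-C1 rises to a double bond, and C6-C7 drops to a single bond. Note for later: the varied group stands on C7, an atom with neither of the breaking bonds on it, directly next to C1, which is one end of C1-N3. The products are dinitrogen and an open-chain diene, the chain running C5, C6, C7, C1, with the chlorine on C6 and the varied group on C7.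

All barriers here are electronic energies in the gas phase; at 1.0 kcal/mol or less a gap counts as too close to call; both members' barriers are counted from the reactant at its lowest located minimum; the energies at both levels rest on the geometries optimised at B3LYP-D3(BJ)/def2-SVP.

At M06-2X/def2-TZVP the barrier is 12.7 kcal/mol for the trimethylsilyl member and 11.1 kcal/mol for the nitro member; the nitro member's is the lower by 1.6 kcal/mol.

The trimethylsilyl member comes to a barrier of 13.7 kcal/mol at ωB97M-V/def2-TZVP, the nitro member to one of 12.2 kcal/mol: the nitro member has the lower barrier, by 1.5 kcal/mol.

The change from M06-2X/def2-TZVP to ωB97M-V/def2-TZVP moves the trimethylsilyl member's barrier by +1.0 kcal/mol and the nitro member's by +1.1 kcal/mol; with its sign, as the nitro member's barrier less the trimethylsilyl member's, the gap reads -1.6 kcal/mol and then -1.5 kcal/mol: a move of 0.1 kcal/mol.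

Taking the counted pairs of the class together, 315 pairs of 253 reactions, the same change of level moves a barrier by 1.1 kcal/mol in the median and a pair's gap by 0.2 kcal/mol, sizes without sign; eight of ten gaps move by 0.3 kcal/mol or less; 146 of the pairs have a gap that is called at M06-2X/def2-TZVP: at ωB97M-V/def2-TZVP the order is kept in 133 of these, turned round in none and too close to call in 13; this pair is one of those counted.

As for a further pair of this class, the gap at M06-2X/def2-TZVP stands for the gap at ωB97M-V/def2-TZVP, give or take 0.3 kcal/mol in eight cases of ten; the barriers themselves move at least twice as far: 1.1 kcal/mol in the median against 0.2 kcal/mol; these numbers are on the change of level alone, not on how true either level is.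

The gap of this pair moves by 0.1 kcal/mol, which lies within the 0.3 kcal/mol that covers eight cases of ten; the nitro member has the lower barrier at M06-2X/def2-TZVP and at ωB97M-V/def2-TZVP alike: the order holds.

How often such an estimate holds was counted on some computed cases of the class; for further cases it may hold less often.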